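`CC(C)(C)O[C:9]1=[CH:7][CH2:4][S:2](=O)(=O)[CH2:6]1`

A: C4-S2 and C6-S2 break, and no bond forms between atoms that stood apart. C4-C7 rises to a double bond, C9-C6 rises to a double bond, and C7-C9 drops to a single bond.

B: What does that leave of the ring?

A: The reactant `CC(C)(C)O[C:9]1=[CH:7][CH2:4][S:2](=O)(=O)[CH2:6]1` has a five-membered ring, with S2 bound to C4 and to C6. Take S2 out with its two oxygens and you have sulfur dioxide, `O=S=O`. The chain C4, C7, C9, C6 remains as the diene `[CH2:4]=[CH:7][C:9](=[CH2:6])OC(C)(C)C`, and the tert-butoxy group stays on C9.

B: And the carbons at the two ends of that chain?

A: C4 and C6 are methylene carbons in the reactant and methylene ends in the diene. C7 carries one hydrogen on both sides of the step.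

B: Where do the structures come from?

A: The saddle point and the minima on both sides were optimised at B3LYP-D3(BJ)/def2-SVP. Every other level is a single point on those geometries.

B: Then two things are open. How high does the saddle point stand above the reactant at each level, and how far does that number differ from one level to the next?

A: What follows is electronic energy at B3LYP-D3(BJ)/def2-SVP in the gas phase wherever nothing else is named, with each barrier counted from the reactant at its lowest located minimum.

B: Give me the shifts before any barrier. Which level comes first?

A: The calculation finds that in electronic energy in the gas phase, the change from B3LYP-D3(BJ)/def2-SVP to M06-2X/6-311+G(d,p)//B3LYP-D3(BJ)/def2-SVP raises the barrier, counted from the reactant at its lowest located minimum, by 8.9 kcal/mol.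

B: And the next level, with another basis set?

A: Computed on those same geometries, in electronic energy in the gas phase, the change from B3LYP-D3(BJ)/def2-SVP to M06-2X/def2-TZVP//B3LYP-D3(BJ)/def2-SVP raises the barrier, counted from the reactant at its lowest located minimum, by 12.5 kcal/mol.

B: And the remaining level?

A: In the calculation, in electronic energy in the gas phase, the change from B3LYP-D3(BJ)/def2-SVP to PBE0-D3(BJ)/def2-SVP//B3LYP-D3(BJ)/def2-SVP raises the barrier, counted from the reactant at its lowest located minimum, by 6.5 kcal/mol.

B: Now the barriers themselves, in that same order of levels.

A: For this loss of sulfur dioxide, on the geometries optimised at B3LYP-D3(BJ)/def2-SVP, the saddle point's and those of the minima on both sides, the barrier in electronic energy above the reactant at its lowest located minimum in the gas phase comes to 19.0 kcal/mol at B3LYP-D3(BJ)/def2-SVP, 27.9 kcal/mol at M06-2X/6-311+G(d,p), 31.5 kcal/mol at M06-2X/def2-TZVP and 25.5 kcal/mol at PBE0-D3(BJ)/def2-SVP.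

B: What about the two sides of the step, the reactant on one and the diene and sulfur dioxide on the other?

A: The calculation has a 7.4 kcal/mol reaction energy in electronic energy between the separate, relaxed molecules of the two sides at B3LYP-D3(BJ)/def2-SVP in the gas phase. Next comes a 13.3 kcal/mol reaction energy in electronic energy between the separate, relaxed molecules of the two sides at M06-2X/6-311+G(d,p)//B3LYP-D3(BJ)/def2-SVP in the gas phase. Then comes a 16.7 kcal/mol reaction energy in electronic energy between the separate, relaxed molecules of the two sides at M06-2X/def2-TZVP//B3LYP-D3(BJ)/def2-SVP in the gas phase. The remaining entry is an 18.9 kcal/mol reaction energy in electronic energy between the separate, relaxed molecules of the two sides at PBE0-D3(BJ)/def2-SVP//B3LYP-D3(BJ)/def2-SVP in the gas phase.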